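Let's start with the reaction as you see it drawn, and with the groups on and next to its reacting atoms: `CC(C)(C)[C@H:8]([CH:9]=[CH2:3])[N+:5](C)(C)[O-:7]>>CC(C)(C)/[CH:8]=[CH:9]/[CH2:3][O:7][N:5](C)C`. As drawn, from left to right, this step is a [2,3]-Meisenheimer rearrangement of an allylic amine oxide. What sits on C8? You find a tert-butyl group, one hydrogen, the nitrogen N5 and the vinyl group made of C9 and C3. C8 is a stereocentre as drawn. And what sits on N5? It carries two methyl groups and the oxygen O7, with a formal positive charge on N5 and a formal negative charge on O7. At the other end of the vinyl group, C3 is a methylene end, doubly bonded to C9. Now look at the right-hand side. What do you find there? You have an open chain with no formal charges. The tert-butyl group stands on C8, C9 is joined to C3, C3 is a methylene group bonded to O7, and O7 carries N5 with its two methyl groups. Which bonds are new, and which are gone? The C3-O7 bond forms, and the C8-N5 bond breaks. C9-C8 rises to a double bond, drawn trans in the product, and C3-C9 drops to a single bond. Each reaction energy is taken between the reactant and the product, each at its lowest located minimum; the two levels differ in how the energy is computed, not in the structures: the geometries are those of B3LYP-D3(BJ)/def2-SVP; all energies are electronic energies in the gas phase. This step's reaction energy is -22.1 kcal/mol at B3LYP-D3(BJ)/def2-SVP and -20.3 kcal/mol at B3LYP-D3(BJ)/def2-TZVP; that is a shift of +1.8 kcal/mol. For this class (91 counted steps), the median shift is +3.5 kcal/mol and eight of ten fall between +2.6 kcal/mol and +4.5 kcal/mol; this step is among those counted and lies under that span. For a further step in this class, its reaction energy at B3LYP-D3(BJ)/def2-SVP plus 3.5 kcal/mol stands for the one at B3LYP-D3(BJ)/def2-TZVP, usually to within 1.0 kcal/mol, that span's farthest reach from its median; such a margin covers the move from one level to the other and says nothing of the error left at the second. This step by the rule: -22.1 kcal/mol plus 3.5 kcal/mol comes to -18.6 kcal/mol; at B3LYP-D3(BJ)/def2-TZVP the calculation gives -20.3 kcal/mol, 1.7 kcal/mol away, outside the margin; taken over unchanged, the value at B3LYP-D3(BJ)/def2-SVP would lie 1.8 kcal/mol from the one at B3LYP-D3(BJ)/def2-TZVP.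

How often such an estimate holds was counted on some computed cases of the class; for further cases it may hold less often.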